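The groups on and next to the reacting atoms can be read straight off the drawing: `c1cc([CH:4]=[CH2:10])cs1.Fc1cc(F)cc([C:1](=[O:3])[O:6][OH:2])c1>>c1cc([C@@H:4]2[CH2:10][O:2]2)cs1.Fc1cc(F)cc([C:1]([OH:3])=[O:6])c1`. The step drawn here, read from left to right, is an epoxidation of an alkene by a peracid (the Prilezhaev reaction).

The alkene is `c1cc([CH:4]=[CH2:10])cs1`, a thiophene with a vinyl group on a ring carbon, with one ring carbon between that position and the sulfur. Its double bond joins C4 and C10. C4 is the inner alkene carbon: it carries the thiophene ring and one hydrogen. C10 is the methylene end, with two hydrogens and no other group. The peracid is `Fc1cc(F)cc([C:1](=[O:3])[O:6][OH:2])c1`. Its benzene ring carries two fluorines, each meta to the ring carbon that bears C1. C1 is the carbonyl carbon, with a double bond to O3 and a single bond to O6. O6 is joined to O2, and O2 carries H2, so H2 and O3 are linked through O2, O6 and C1.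

Three bonds form in this step: C10-O2 and C4-O2 on the alkene, and H2-O3 on the acid. Two bonds break: O2-H2 and O2-O6. C10-C4 drops to a single bond. C1-O3 also drops to a single bond, and O6-C1 rises to a double bond. The thiophene ring, the benzene ring and the fluorines carry no labels and take no part in these changes. New in `c1cc([C@@H:4]2[CH2:10][O:2]2)cs1` is a three-membered ring of C4, C10 and O2, and C4 is now a stereocentre, drawn as one mirror form. New in `Fc1cc(F)cc([C:1]([OH:3])=[O:6])c1` is the acid group, with O6 as its carbonyl oxygen and the former H2 on O3.

Geometries from B3LYP-D3(BJ)/def2-SVP; on them electronic energies in the gas phase, barriers from the separated molecules. The barrier of this step: 9.7 kcal/mol at B3LYP-D3(BJ)/def2-SVP; 10.4 kcal/mol at B3LYP-D3(BJ)/def2-TZVP; the move, +0.7 kcal/mol. Eight of ten of the 149 steps of its class computed alike show a move between +0.8 kcal/mol and +3.1 kcal/mol, with a median of +1.9 kcal/mol: this step lies under the lower end of that span. The barrier at B3LYP-D3(BJ)/def2-SVP with the class's median added came within 1.2 kcal/mol of the barrier at B3LYP-D3(BJ)/def2-TZVP in eight of ten or more of these steps: allow for as much on a next step of the class. Held against this step: the sum, 11.6 kcal/mol, lies 1.2 kcal/mol from the barrier at B3LYP-D3(BJ)/def2-TZVP, 10.4 kcal/mol: inside the allowance.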